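`O=c1o[c:9](-c2ccccc2)[cH:4][cH:8][cH:5]1.Cl[C:1]#[CH:3]>>O=C1O[C@@:9]2(c3ccccc3)[CH:4]=[CH:8][C@@H:5]1[CH:3]=[C:1]2Cl`

`O=c1o[c:9](-c2ccccc2)[cH:4][cH:8][cH:5]1.OC[C:1]#[CH:3]>>O=C1O[C@:9]2(c3ccccc3)[CH:4]=[CH:8][C@H:5]1[CH:3]=[C:1]2CO`

The pair shown is made of two reactions of a single class: each time, from left to right as drawn, a Diels-Alder reaction of a 2-pyrone with an alkyne.

Same in both: the pyrone on the left-hand side, with its phenyl group on C9 and the ring atoms C9, C4, C8 and C5 labelled alike in the chloro member and the hydroxymethyl member. Its partner on the left is a terminal alkyne in each case, C1 triple-bonded to C3, with a hydrogen on C3. On the right, each member has a single molecule, a bridged bicyclic lactone.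

Bond changes, told once for both members. The right-hand side has two new bonds, C5-C3 and C9-C1. They close a six-membered carbon ring running through C1, C3, C5, C8, C4 and C9, and the ring oxygen and the carbonyl carbon now form a bridge between C9 and C5. No connection between two atoms is gone outright. C8-C4 rises to a double bond. C5-C8 and C4-C9 each drop to a single bond. C3-C1, triple on the left, is a double bond on the right.

The one group that changes is the substituent on C1: a chlorine atom in the chloro member, a hydroxymethyl group in the hydroxymethyl member. On the left it sits directly on the alkyne carbon C1, an atom whose bonds change. On the right it sits on that same atom, now a ring alkene carbon bonded to C3 and C9, which puts the group next to both of those atoms.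

Either member's reaction energy is a difference between the separate, relaxed molecules of the two sides: right-hand side less left-hand side; the structures of reactants and products were optimised once, at B3LYP-D3(BJ)/def2-SVP, and both levels use them; gas phase and electronic energy are common to the four reaction energies; two reaction energies within 1.0 kcal/mol of each other are too close to call; otherwise the more negative one is named as the lower.

The chloro member's reaction energy at M06-2X/def2-TZVP amounts to -35.3 kcal/mol, the hydroxymethyl member's to -32.3 kcal/mol, so that the chloro member lies 3.0 kcal/mol lower.

At ωB97M-V/def2-TZVP, -41.5 kcal/mol is computed as the reaction energy of the chloro member, -37.6 kcal/mol as that of the hydroxymethyl member, so that the chloro member lies 3.9 kcal/mol lower.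

The hydroxymethyl member's reaction energy less the chloro member's equals the energy of an exchange on paper, in which the hydroxymethyl member's reaction runs forwards and the chloro member's backwards.

On going from M06-2X/def2-TZVP to ωB97M-V/def2-TZVP the reaction energy of the chloro member shifts by -6.2 kcal/mol, the one of the hydroxymethyl member by -5.3 kcal/mol; with its sign, the difference is +3.0 kcal/mol before and +3.9 kcal/mol after the change, 0.9 kcal/mol apart.

For this class the count runs over 550 pairs, which draw on 320 reactions: the median shift of a reaction energy is 4.8 kcal/mol in size, the median change of a difference 0.5 kcal/mol; eight in ten differences change by 0.8 kcal/mol or less; of 435 pairs with a lower member at M06-2X/def2-TZVP, that member is still the lower at ωB97M-V/def2-TZVP in 402, the other one in none, and the call is too close in 33; this pair is one of the pairs counted for the class.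

In the case of one more pair from this class, take the difference at ωB97M-V/def2-TZVP to be its value at M06-2X/def2-TZVP: within 0.8 kcal/mol of that value eight times out of ten; the ranking is kept in 402 of 435 ranked pairs; single reaction energies are shifted at least twice as much, 4.8 kcal/mol against 0.5 kcal/mol in the median; agreement between the two settings is counted; the accuracy of either level is a separate matter.

In this pair the difference changes by 0.9 kcal/mol, outside the rule's 0.8 kcal/mol; the ranking is the same both times: the chloro member lies lower at M06-2X/def2-TZVP and at ωB97M-V/def2-TZVP.

How often such an estimate holds was counted on some computed cases of the class; for further cases it may hold less often.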